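`CO[C:5](=O)[CH-:2][N+:4](C)(C)[CH2:3]/[CH:6]=[CH:9]/C(F)(F)F`

The bond to be made is C9-C2 and the bond to be broken is C3-N4, in the reaction `CO[C:5](=O)[CH-:2][N+:4](C)(C)[CH2:3]/[CH:6]=[CH:9]/C(F)(F)F>>CO[C:5](=O)[C@H:2]([N:4](C)C)[C@H:9](C(F)(F)F)[CH:6]=[CH2:3]`. As drawn, from left to right, this step is a [2,3]-sigmatropic rearrangement of an allylic sulfonium or ammonium ylide. In the drawing on the left, C2 carries the formal negative charge, a hydrogen and the ester group, whose carbonyl carbon is C5. N4 carries the formal positive charge, two methyl groups and the three-carbon chain C3, C6, C9, and C9 bears the trifluoromethyl group. The double bond of that chain lies between C6 and C9. In the drawing on the right the formal charges are gone. N4 remains attached to C2 as part of a dimethylamino group, C2 is joined to C9, and C9 holds the trifluoromethyl group and C6. C9-C6 drops to a single bond, and C6-C3 rises to a double bond, so C3 ends as the methylene end of a vinyl group. C2 and C9 are both stereocentres as drawn.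

The structures leave several matters open. In what follows, the charges are IAO charges and the bond orders are of Wiberg's kind, in the IAO basis. Unless something else is named, barriers are counted from the minimum at the reactant end of the path and given in electronic energy, in the gas phase, at B3LYP-D3(BJ)/def2-SVP.

Where on the path does the transition state lie? The transition state comes at 13% of the stretch of the path in which the bonds change. What do C9-C2 and C3-N4 measure there? Once 13% of the stretch of the path in which the bonds change lies behind, the electronic energy at B3LYP-D3(BJ)/def2-SVP in the gas phase has come to 3.6 kcal/mol above the minimum at the reactant end of the path; C9-C2 measures 2.85 Å (bond order 0.13), C3-N4 measures 1.90 Å (0.54). How high is that point? The calculation gives a barrier of 3.6 kcal/mol in electronic energy above the minimum at the reactant end of the path at B3LYP-D3(BJ)/def2-SVP in the gas phase. Beside it stands a barrier of 10.0 kcal/mol in electronic energy above the minimum at the reactant end of the path at ωB97M-V/def2-TZVP//B3LYP-D3(BJ)/def2-SVP in the gas phase.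

How far have the bonds come at the transition state? Early or late is judged here by the bond orders: on average the two forming and breaking bonds have come 24% of their way at the transition state (early under 40%, late over 60%), which makes it early; the place on the way, in per cent of the stretch, is a second measure. Which of C9-C2 and C3-N4 has come further there? At the transition state, C9-C2 is less advanced than C3-N4. Do the two bonds change together or one after the other? Along the path C9-C2 lags behind C3-N4. For each bond singly, C3-N4 reaches half of its change at 17% of the stretch of the path in which the bonds change, and C9-C2 reaches half of its change at 60% of that stretch. The path runs in one stage.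

The pair to look at along the way is C2 and C9, with C3 and N4 beside it, and in the calculation once 49% of the stretch of the path in which the bonds change lies behind, the electronic energy at B3LYP-D3(BJ)/def2-SVP in the gas phase has come to 2.5 kcal/mol below the minimum at the reactant end of the path; C9-C2 measures 2.40 Å (bond order 0.38), C3-N4 measures 2.57 Å (0.12). Looking again at C2 and C9, with C3 and N4 beside them, once 99% of that stretch lies behind, the energy has come to -21.8 kcal/mol; C9-C2 measures 1.64 Å (bond order 0.87), C3-N4 measures 2.92 Å (0.01).

At 99% of that stretch the path is not yet at its end: the energy there lies 16.9 kcal/mol above the minimum at the product end of the path. The step has a reaction energy that comes to -38.7 kcal/mol in electronic energy between the minima at the two ends of the path at B3LYP-D3(BJ)/def2-SVP in the gas phase.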